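The reactant `C[C:7](C)([NH2:6])[C@H:5](N)[CH:8]=O` is a short chain with three functional groups. C7 is a quaternary carbon that bears two methyl groups and the amino nitrogen N6. Its neighbour C5 carries a second amino group, one hydrogen and the aldehyde carbon C8. The products are the enamine `C[C:7](C)=[CH:5]N` and formamide, `O=[CH:8][NH2:6]`. Reading one side against the other gives the list of changes. N6-C8 forms. C5-C8 breaks. C7-N6 breaks. C7-C5 rises to a double bond. No hydrogen moves, and the reacting atoms N6, C7, C5 and C8 form a ring of four atoms at the transition state.

What would one expect from these structures alone? The forecaster reasoned that the nitrogen lone pair would begin adding to the carbonyl carbon at the outset, since this is the only bond-forming event and should supply the driving force for the rest. It reasoned that C8 would release C5 only once the nitrogen was attached to it. The forecaster pictured a path in two stages through a single transition state, with bond making expected in the opening stage and the two cleavages expected in the closing one. The transition state was expected to be central. The forecaster argued that a tight four-centre arrangement with no hydrogen transfer should lie high in energy, and it thought that breaking a strong carbon-carbon bond would add to the cost.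

Two conventions are needed for following the path: barriers are counted from the minimum at the reactant end of the path; unless something else is named they are given in electronic energy, in the gas phase, at B3LYP-D3(BJ)/def2-SVP, and bond orders are Wiberg bond orders in the IAO basis. The place to start is the reactant end, where the things to look at are the distance between the amine nitrogen and the aldehyde carbon and the two bonds of the reactant that are absent from the products: at 1% of the stretch of the path in which the bonds change the electronic energy at B3LYP-D3(BJ)/def2-SVP in the gas phase is 8.4 kcal/mol above the minimum at the reactant end of the path, with N6-C8 at 2.23 Å (bond order 0.14), C5-C8 at 1.55 Å (0.93), C7-N6 at 1.48 Å (0.97). The next thing to look at is the same three contacts in the middle region of the stretch: at 49% of that stretch the energy is 46.6 kcal/mol, with N6-C8 at 1.57 Å (bond order 0.77), C5-C8 at 1.69 Å (0.75), C7-N6 at 1.95 Å (0.56).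

Where is the top of the profile? The transition state lies at 58% of the stretch of the path in which the bonds change. On its character, the blind forecast that the transition state would be central holds: judged by how far the bond changes have come, the transition state is central. Now the sequence of events at the aldehyde carbon. The forecast that N6-C8 would change before C5-C8 along the path holds: along the path C5-C8 lags behind N6-C8. The individual markers along the path put figures on this: N6-C8 reaches half of its change at 37% of the stretch of the path in which the bonds change, and C5-C8 reaches half of its change at 64% of that stretch. For the third bond, C7-N6 reaches half of its change at 52% of that stretch. As for the form of the profile, the blind forecast that the path would run in two stages does not hold: the path runs in one stage.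

How high is the climb? The path passes over a barrier of 49.5 kcal/mol in electronic energy above the minimum at the reactant end of the path at B3LYP-D3(BJ)/def2-SVP in the gas phase. A single-point energy on the same geometries yields a barrier of 54.2 kcal/mol in electronic energy above the minimum at the reactant end of the path at ωB97M-V/def2-TZVP//B3LYP-D3(BJ)/def2-SVP in the gas phase. Regarding the height, the blind forecast of 49.0 kcal/mol for the barrier in electronic energy above the minimum at the reactant end of the path at B3LYP-D3(BJ)/def2-SVP in the gas phase lies 0.5 kcal/mol under the calculated value and counts as a hit.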